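`C[C@H](c1ccccc1F)[CH:4]=[O+:8][BH-:6](C)C`

Take nothing on trust, and start with what has to happen: H6-C4 has to form and B6-H6 has to break, and the reaction as drawn is `C[C@H](c1ccccc1F)[CH:4]=[O+:8][BH-:6](C)C>>C[C@H](c1ccccc1F)[CH2:4][O:8][B:6](C)C`. As drawn, from left to right, this step is a hydride shift from boron to carbon in the Lewis adduct of a borane and a carbonyl compound.

Check the drawing atom by atom. On the left, B6 carries two methyl groups and H6, and it is bonded to O8. B6 bears a formal negative charge and O8 a formal positive charge. O8 is double-bonded to C4, and C4 carries one hydrogen and the stereocentre. That stereocentre holds a methyl group, a hydrogen and a six-membered benzene ring, with a fluorine atom on the ring carbon next to the point of attachment.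

On the right, both formal charges are gone. C4 now holds two hydrogens, one of them the former H6. B6 keeps its two methyl groups and O8, and it has three bonds in place of four. C4-O8 drops to a single bond. Count the bonds at H6: on the left its one partner is B6, on the right its one partner is C4. Count the bonds at O8: two on each side, to C4 and to B6. The stereocentre keeps the same four substituents on both sides. The drawing fixes the atoms and nothing beyond them: it gives no height, no place on the path and no energy between the two ends.

Terms come ahead of values. What follows is electronic energy at B3LYP-D3(BJ)/def2-SVP in the gas phase wherever nothing else is named, with each barrier counted from the minimum at the reactant end of the path. Bond orders are Wiberg bond orders in the IAO basis.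

H6 has to travel from B6 to C4. How high a barrier stands in its way? The calculation gives a barrier in electronic energy above the minimum at the reactant end of the path at B3LYP-D3(BJ)/def2-SVP in the gas phase that comes to 11.7 kcal/mol. Beside it stands a barrier in electronic energy above the minimum at the reactant end of the path at ωB97M-V/def2-TZVP//B3LYP-D3(BJ)/def2-SVP in the gas phase that comes to 10.7 kcal/mol.

B6 and C4 remain the atoms to watch. Where along the path does the transition state lie? The transition state comes at 19% of the stretch of the path in which the bonds change. Judged by how far the bond changes have come, the transition state is early. The path runs in two stages through a single transition state, with no minimum between them.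

Look now at H6 itself, the one atom shared by both changing bonds. Where does it stand between B6 and C4 past the transition state? 52% into the stretch of the path in which the bonds change, the electronic energy at B3LYP-D3(BJ)/def2-SVP in the gas phase stands at 1.1 kcal/mol above the minimum at the reactant end of the path; H6-C4 is 1.39 Å long (bond order 0.47), B6-H6 is 1.40 Å long (0.40).

One point is thin evidence on B6. What remains of B6-H6 towards the close of the stretch? 98% into that stretch the energy stands at -24.0 kcal/mol; H6-C4 is 1.12 Å long (bond order 0.88), B6-H6 is 1.96 Å long (0.04). At 98% of that stretch the path is not yet at its end: the energy there lies 24.4 kcal/mol above the minimum at the product end of the path. The whole step carries a -48.4 kcal/mol reaction energy in electronic energy between the minima at the two ends of the path at B3LYP-D3(BJ)/def2-SVP in the gas phase.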